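`CC[CH:8]=[N+:6]=[N-:5].C[C:2]#[CH:1]`

Five atoms make the ring where the bonds change: C8, N6, N5, C1 and C2. I write the reactions down before I do anything else. The methyl member is `CC[CH:8]=[N+:6]=[N-:5].C[C:2]#[CH:1]>>CC[C@@H:8]1[N:6]=[N:5][CH:1]=[C:2]1C`. The methoxy member is `CC[CH:8]=[N+:6]=[N-:5].CO[C:2]#[CH:1]>>CC[C@@H:8]1[N:6]=[N:5][CH:1]=[C:2]1OC`. Both start from the same partner, `CC[CH:8]=[N+:6]=[N-:5]`. Its C8 carries an ethyl group and is bonded to N6, and N6 is bonded to the terminal N5. In the other partner, C1 and C2 are joined by a triple bond. C1 carries a hydrogen. C2 carries the group.

Two bonds form: C8-C2 and N5-C1. Those two close the ring. C8-N6 drops to a single bond. The triple bond between C1 and C2 is a double bond in the product.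

Now the one change. It is a single group on C2: methyl in one member, methoxy in the other. C2 gains a bond in this step, the new C8-C2 bond. The group stands directly on a reacting atom. Its neighbour C1 takes the other new bond, N5-C1.

I put my questions down. What does the swap do to the barrier? What happens at the bond to C2? What happens at the neighbouring bond? How evenly do the two change?

Energies come in here, and I fix their terms: unless something else is named, barriers are counted from the separated molecules and given in electronic energy, in the gas phase, at ωB97M-V/def2-TZVP//B3LYP-D3(BJ)/def2-SVP. I take the barrier now. From the methyl member to the methoxy member the barrier in electronic energy above the separated molecules at ωB97M-V/def2-TZVP//B3LYP-D3(BJ)/def2-SVP in the gas phase goes down by 4.7 kcal/mol, from 16.6 kcal/mol to 11.9 kcal/mol.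

Next I go to the two transition states. The group stands on C2. I take C8-C2 now. How long is it in each member? C8-C2 at the transition state of the methoxy member, 2.20 Å, is shorter than that bond at the transition state of the methyl member, 2.27 Å. Then the neighbouring bond, N5-C1, the one that closes at C1. How long is that one? N5-C1 at the transition state of the methyl member, 2.31 Å, is shorter than that bond at the transition state of the methoxy member, 2.48 Å.

Distances are one measure. I also want bond orders, and by bond order is meant the Wiberg bond order in the IAO basis, at B3LYP-D3(BJ)/def2-SVP. How far have the two forming bonds come? The mean share of their change in bond order that the two forming bonds have made at the transition state of the methyl member, 26%, and that at the transition state of the methoxy member, 23%, are about the same. How evenly do they change? The synchronicity at the transition state of the methoxy member, 0.78, is smaller than that at the transition state of the methyl member, 0.89. Where on the path do these saddle points sit? The transition state is early in both members.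

Then the end of the step, the ring product of each member. The reaction energy in electronic energy between the separate, relaxed molecules of the two sides at ωB97M-V/def2-TZVP//B3LYP-D3(BJ)/def2-SVP in the gas phase for the methyl member, -58.1 kcal/mol, is higher than that for the methoxy member, -69.0 kcal/mol.

I come back to C2 and the bond it gains. Does the C8-C2 distance go along with the barrier here? In this pair the lower barrier in electronic energy above the separated molecules at ωB97M-V/def2-TZVP//B3LYP-D3(BJ)/def2-SVP in the gas phase goes with the shorter C8-C2 distance at the transition state. One more pair of energies remains. The barrier in electronic energy above the separated molecules at B3LYP-D3(BJ)/def2-SVP in the gas phase for the methyl member, 13.4 kcal/mol, is higher than that for the methoxy member, 8.9 kcal/mol.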